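How far along its path does the saddle point of this step lie, and where does that stand among the steps of its kind?

Begin at the reactant end of the path, before any bond has started to change. The step as drawn is `C1CC1[C@H:5]1[N:3]=[CH:1][CH2:4]1>>C1CC1/[CH:5]=[N:3]/[CH:1]=[CH2:4]`. As drawn, from left to right, this step is a four-electron ring opening of a 1-azetine.

Take the left side slowly. The reactant, `[CH:1]1=[N:3][C@H:5](C2CC2)[CH2:4]1`, holds a four-membered ring of three carbons and one nitrogen, and a three-membered ring of carbons attached to it. Walk round the larger ring with the labels. C5 is joined to N3 by a single bond, N3 to C1 by a double bond, C1 to C4 by a single bond, and C4 to C5 by a single bond. Now look at what each of these atoms bears. C5 carries the cyclopropyl group and one hydrogen, and it is the stereocentre of the molecule. The cyclopropyl group is the one substituent on the ring, and its neighbours on the ring are N3 and C4. C1 carries one hydrogen. C4 is a methylene carbon with two hydrogens. N3 has only its two ring neighbours.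

Now the right side. The product, `[CH2:4]=[CH:1]/[N:3]=[CH:5]/C1CC1`, is an open chain with a methylene end at C4. C4 is joined to C1 by a double bond, C1 to N3 by a single bond, and N3 to C5 by a double bond. C5 carries its hydrogen and the cyclopropyl group, and the three-membered ring is the one ring left in the molecule.

Compare the two sides bond by bond. C4-C5 breaks, and it is the one bond that breaks. C4-C1 rises to a double bond. N3-C5 rises to a double bond. C1-N3 drops to a single bond. The reactant has one double bond as drawn, and the product has two. No hydrogen moves: C1 keeps one, C4 keeps two, and C5 keeps one. Read along the chain, the four reacting atoms stay in the sequence C4, C1, N3, C5, and the two ends of that chain are the atoms that part.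

At B3LYP-D3(BJ)/def2-SVP in the gas phase: electronic energies, counted from the minimum at the reactant end of the path; a bond's progress is the share made of its change in Wiberg bond order between the path's two ends. The barrier comes to 29.1 kcal/mol, the reaction energy to -11.2 kcal/mol. The saddle point has C4-C5 at 2.09 Å (bond order 0.58). The breaking bond has come 43% of its way at the saddle point; the 284 steps of its class computed alike show a median of 46%, eight of ten between 44% and 50%: this step lies at the lower edge of that span, within a point of its end. Of these steps the half with a reaction energy of -6.2 kcal/mol or under has its saddle points at a median of 45%, the other half at 47%: in this class the bonds have come less far at the saddle points of the more downhill steps; this step is of the more downhill half. Three classes, computed alike and ordered by their median reaction energies, each with that median and, behind it, the median of how far the bonds have come at its saddle points: a 1,3-dipolar cycloaddition of a nitrile sulfide to an alkyne, 205 steps: -75.4 kcal/mol, 18%; a hetero-Diels-Alder reaction of a diene with a heterodienophile, 614 steps: -15.4 kcal/mol, 43%; this step's class, 284 steps: -6.2 kcal/mol, 46%. A next step of this step's class has 4 points to allow for around the class's median: eight of ten or more of its steps keep within that; less far the more downhill that next step is.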